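I begin with the drawing: `C1(=O)/C(SC(N1C[CH:5]=[CH2:4])=S)=C/c1ccc2nsnc2c1.c1cc(ccc1[C:3]#[N+:6][O-:9])F>>[C:3]1(c2ccc(F)cc2)[CH2:4][C@H:5]([O:9][N:6]=1)CN1C(=O)/C(SC1=S)=C/c1cc2nsnc2cc1`. I read the left side. The substrate has a five-membered ring holding a ring nitrogen, a carbonyl group, a sulfur atom and a thiocarbonyl group. An arylidene group stands on that ring, and an allyl group stands on the ring nitrogen. In the allyl group, C5 is the internal alkene carbon and C4 is the terminal methylene. In the fluorophenyl nitrile oxide, C3 carries the aryl ring and is triply bonded to N6, and N6 carries O9. Now the right side. C4-C3 and C5-O9 are new bonds. C4-C5 turns into a single bond, and C3-N6 is drawn as a double bond. The product holds a new five-membered ring.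

This is a cycloaddition of a nitrile oxide to a terminal alkene.

I set down a forecast before any numbers. The forecaster saw the drawings, the changing bonds, the method and the questions, and no number. The forecaster reasoned that the carbon end of the nitrile oxide would be the stronger bonding terminus. It expected C4-C3 to be the shorter forming bond at the saddle point, since C4 would be open to attack. The forecaster thought the oxygen end would hang back, since C5 carried the substituent. It expected C5-O9 to be the longer forming bond. On the barrier, the forecaster reasoned that the linear nitrile oxide would need only limited bending. It argued that forming the ring would release much energy. The forecaster assumed that the large substrate would stack well with the aryl nitrile oxide. It expected part of that contact to be lost at the transition state, and that this would raise the barrier.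

Now the calculation. The source of the coordinates and energies is a neural network potential named OrbMol v2. The potential imitates ωB97M-V/def2-TZVPD. A small network taught on like steps at the potential's target DFT level corrected both geometries and energies. The zero is the complex of the two partners, in gas-phase electronic energy.

I take the two sides of the step, and I commit to one number. The computation shows a reaction energy of -42.8 kcal/mol between the two end minima. Then the height. Here I land on a 19.5 kcal/mol barrier. The blind forecast of 15.0 kcal/mol for the barrier proved 4.5 kcal/mol too low. The start is one located arrangement of the partners, in one conformer, which need not be the lowest.

Next, the bonds. GFN2-xTB yielded both the charges and the Wiberg bond orders. I take the three bonds present in the reactants. The saddle point shows a C4-C5 bond order of 1.66 at the saddle, a C3-N6 bond order of 2.07 and an N6-O9 bond order of 1.36. The two forming bonds stand beside them: a C4-C3 bond order of 0.29 and a C5-O9 bond order of 0.20.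

Distances now. I write down a C4-C3 distance of 1.51 Å in the path's last minimum, and beside it a C4-C3 distance of 2.12 Å at the saddle. The forecast of 2.22 Å for C4-C3 lay 0.10 Å too long. The other forming bond gets the same treatment: a C5-O9 distance of 1.44 Å at the product end, and beside it a C5-O9 distance of 2.29 Å in the transition structure. The guess of 2.42 Å for C5-O9 turned out 0.13 Å too long.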